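Two paths leave the same molecule, `CC(C)/[CH:1]=[CH:4]/[O:6][CH2:7]/[CH:9]=[CH:3]\C`, and both make and break the same bonds. The chain of reacting atoms runs C1, C4, O6, C7, C9, C3. C1 carries the isopropyl group and C3 carries the methyl group. The double bond C1-C4 is drawn trans and the double bond C9-C3 is drawn cis, with O6 linking the two halves of the molecule.

Which bonds change? On both paths C1-C3 forms and O6-C7 breaks. C4-O6 rises to a double bond and C7-C9 rises to a double bond. C1-C4 drops to a single bond and C9-C3 drops to a single bond. Walk round the atoms and the loop closes: C1 to C4, C4 to O6, O6 to C7, C7 to C9, C9 to C3, and the new link from C3 back to C1. What leaves the reaction is an aldehyde at C4 with a terminal alkene at C9 and C7, and C1 and C3 have both become stereocentres.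

What, then, tells the paths apart? In each, the reacting atoms form a ring of six atoms at the transition state; one path goes by the name boat and the other by the name chair. The boat path ends in `[CH2:7]=[CH:9][C@@H:3](C)[C@@H:1]([CH:4]=[O:6])C(C)C` and the chair path in `[CH2:7]=[CH:9][C@@H:3](C)[C@H:1]([CH:4]=[O:6])C(C)C`, two diastereomers with C3 alike and C1 opposite.

Three questions stand open. How high is the barrier on each path? How do the two transition states compare in their changing bonds? And how do the two products compare in energy?

Take the barriers, the climb from the shared reactant to each saddle point. Unless something else is named, an energy here is an electronic energy at ωB97M-V/def2-TZVP on geometries from B3LYP-D3(BJ)/def2-SVP in the gas phase, and a barrier is counted from the reactant at its lowest located minimum. With both paths measured from the one reactant, the calculation sets them side by side. Going from the chair path to the boat path raises the barrier in electronic energy above the reactant at its lowest located minimum at ωB97M-V/def2-TZVP//B3LYP-D3(BJ)/def2-SVP in the gas phase by 5.8 kcal/mol, from 32.7 kcal/mol to 38.5 kcal/mol. The chair path is favoured over the boat path, of the paths computed.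

What do the two saddle points look like in their bonds? The charges are IAO charges and the bond orders are of Wiberg's kind, in the IAO basis, at B3LYP-D3(BJ)/def2-SVP. As for the place of each saddle point on its path, the transition state is central in both paths. Set beside each other, the two paths are about the same in the share of its change in bond order that C1-C3 has made, the share of its change in bond order that O6-C7 has made, the charge on C1, the charge on O6, the charge on C7 and the charge on C3, all at the transition state.

Which of the two bonds, the one forming or the one breaking, has come further on each path? O6-C7 is further along than C1-C3 at the boat transition state, and at the chair transition state, C1-C3 is less advanced than O6-C7.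

Now the two products, each an aldehyde with C1 and C3 joined. The reaction energy in electronic energy between the separate, relaxed molecules of the two sides at ωB97M-V/def2-TZVP//B3LYP-D3(BJ)/def2-SVP in the gas phase on the chair path, -15.9 kcal/mol, is lower than that on the boat path, -14.4 kcal/mol.

One further look at the barriers stays with the method that gave the optimised geometries: the barrier in electronic energy above the reactant at its lowest located minimum at B3LYP-D3(BJ)/def2-SVP in the gas phase on the boat path, 31.7 kcal/mol, is higher than that on the chair path, 27.1 kcal/mol.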